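Here is the problem as it is set. Take the reaction `O[CH2:1]O.C[C:3](N)=[O:5]>>C[C:3](N)([OH:5])[CH:1](O)O`, in which `OCO` and `CC(N)=O` give the single product `CC(N)(O)C(O)O`. How high is the barrier, and where between the two sides does the transition state lie? The convention of the answer: unless something else is named, an energy here is an electronic energy at B3LYP-D3/TZVP in the gas phase, and a barrier is counted from the separate reactants, each as the data set optimised it on its own. The RGD1 data set reports no path followed from this saddle point at a DFT level; it assigned the saddle point to this reaction with a trained classifier; the energies, at B3LYP-D3/TZVP, are the set's own, and the bond orders and charges are ours, at B3LYP-D3(BJ)/def2-SVP on the set's geometries.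

Now the solution, and you begin with the drawn structures. In the reactants C1 carries two hydroxyl groups and H1. C3 carries a methyl group, an amino group and the doubly bonded O5. Which bonds change? C1-H1 breaks. C1-C3 forms. H1-O5 forms. C3-O5 drops to a single bond. In the product C3 has four single bonds, and O5 is the oxygen of a hydroxyl group. What kind of transition state does that give you? The four reacting atoms C1, H1, O5 and C3 close a ring of four atoms, and no third molecule takes part.

What would you say about the height before seeing any number? The forecaster reasoned that a ring of four atoms would force the hydrogen to move at a sharply bent angle between carbon and oxygen. It reasoned that the nitrogen lone pair would make C3 a poor place for a new bond, and that the product would give up that amide conjugation. The forecaster thought the two hydroxyl groups on C1 would polarise the bond to H1, and it thought that this would be the only help on offer. It therefore expected the height that it judged usual for an uncatalysed four-centre addition. For this case the calculation gives a barrier in electronic energy at B3LYP-D3/TZVP in the gas phase (above the separate reactants, each as the data set optimised it on its own) that comes to 76.9 kcal/mol. On the barrier: the blind forecast of 50.0 kcal/mol for the barrier in electronic energy at B3LYP-D3/TZVP in the gas phase (above the separate reactants, each as the data set optimised it on its own) lies 26.9 kcal/mol under the calculated value.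

How do the two sides compare in energy? The calculation gives a reaction energy in electronic energy at B3LYP-D3/TZVP in the gas phase (between the molecules of the two sides, each as the data set optimised it on its own) that comes to 2.2 kcal/mol. For the way back it gives a reverse barrier in electronic energy at B3LYP-D3/TZVP in the gas phase (above the product as the data set optimised it on its own) that comes to 74.7 kcal/mol.

Next, the geometry at the saddle point. The forecaster reasoned that the electronic change would lie mainly in the hydrogen shift, so it expected a long contact between C1 and C3. It pictured H1 as bridging, and it expected H1 to be appreciably attached to O5 but beyond a normal hydroxyl length. The optimised saddle point has lengths of 2.35 Å for C1-C3 and 1.16 Å for H1-O5 and 1.57 Å for C1-H1 at the transition state. On the carbon-carbon contact: the forecast of 2.05 Å for C1-C3 is 0.30 Å shorter than the calculated value. On the oxygen-hydrogen distance: the forecast of 1.30 Å for H1-O5 is 0.14 Å longer than the calculated value and counts as a hit.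

How far has each bond come? You need a measure for that: the charges are IAO charges and the bond orders are of Wiberg's kind, in the IAO basis, at B3LYP-D3(BJ)/def2-SVP on the data set's geometries. On the new carbon-carbon bond: C1-C3 has made 25% of its change in bond order at the transition state. On the two bonds to the hydrogen: H1-O5 has made 52% of its change in bond order, and C1-H1 has made 71% of its change in bond order. Set the carbon-carbon bond beside each of them: at the transition state, H1-O5 is further along than C1-C3, and C1-H1 is further along than C1-C3 at the transition state. The carbonyl bond is found with a bond order of 1.13 for C3-O5 at the transition state. And where do the charges sit in the ring? The analysis finds H1 with a charge of 0.32 e and O5 with a charge of -0.59 e.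

What remains is the position of the transition state. On the average over the bonds: on average the three forming and breaking bonds stand at 49% of their change in bond order. The calculation's classification is this: the transition state is central.

In short: a barrier of 76.9 kcal/mol in electronic energy at B3LYP-D3/TZVP in the gas phase (above the separate reactants, each as the data set optimised it on its own); a central transition state.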